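The drawing of the step, `CC[C:9](/[CH:4]=[N:1]/c1ccc([N+](=O)[O-])cc1)=[N+:8]=[N-:3]>>CC[c:9]1[cH:4][n:1](-c2ccc([N+](=O)[O-])cc2)[n:3][n:8]1`, places an ethyl group on C9 and, on N1, a phenyl ring whose nitro group stands para to N1. As drawn, from left to right, this step is a ring closure of an alpha-diazoimine to a 1,2,3-triazole. No atom enters or leaves: the reactant and the product are isomers. In the reactant the reacting atoms form an open chain of five, running N1, C4, C9, N8, N3. N1 is doubly bonded to C4, and C4 bears one hydrogen and a single bond to C9. C9 holds the ethyl group and a double bond to N8, and N8 is doubly bonded in turn to N3, the terminal atom of the diazo group. Within the chain the formal charges stand side by side, plus on N8 and minus on N3. N1 and N3, the two ends, share no bond in the reactant. N1-N3 is the one bond that forms, and it closes the chain on itself. N1-C4 drops to a single bond. C4-C9 rises to a double bond, and C9-N8 drops to a single bond. The product holds a five-membered ring with no formal charge on any ring atom. N1 now bears the nitrophenyl group and two ring bonds, C4 its hydrogen, and C9 the ethyl group, and N3 and N8 are bonded to ring atoms alone. B3LYP-D3(BJ)/def2-SVP for energies, geometries and harmonic frequencies alike, an ideal gas at 298.15 K and 1 atm; in this class one molecule passes through the saddle point, and barriers count from the minimum at the reactant end of the path. Zero-point energy, thermal enthalpy and entropy all change on the way up; the first two changes, and minus the temperature times the third, make the electronic barrier a free energy of activation. For this step the calculation gives 7.2 kcal/mol in electronic energy and 7.5 kcal/mol in free energy: its correction is +0.3 kcal/mol. Taken alone the entropy term amounts to +1.1 kcal/mol; with one molecule, translation is kept and rotation nearly so, and what changes is vibration. Four in five corrections among 39 counted steps of this class fall between +0.2 kcal/mol and +1.1 kcal/mol; the median is +0.8 kcal/mol; the step told here lies inside that range. With only the electronic barrier of a further step in hand: add 0.8 kcal/mol, keep 0.6 kcal/mol as margin; at least four of five counted steps lay inside. 7.2 kcal/mol plus 0.8 kcal/mol makes 8.0 kcal/mol; computed: 7.5 kcal/mol; the gap, 0.5 kcal/mol, lies inside the margin.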